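A: Take the two reactants, `CC(C)(C)/[CH:9]=[CH:1]/[CH2:5][SiH:4](C)C` and `CCC(=O)/[CH:9]=[CH:1]/[CH2:5][SiH:4](C)C`. In both, Si4 carries a hydrogen and two methyl groups and sits on the methylene carbon C5. C5 is joined to C1, and C1 is double-bonded to C9. C9 carries the one group that differs: a tert-butyl group in the first, joined through a carbon with three methyl groups, and a propanoyl group in the second, joined through its carbonyl carbon.

B: And what do they turn into?

A: The products are `[CH2:5]=[CH:1][C@@H:9]([SiH:4](C)C)C(C)(C)C` and `[CH2:5]=[CH:1][C@H:9](C(=O)CC)[SiH:4](C)C`. Read across the drawings: Si4-C9 forms, Si4-C5 breaks, C5-C1 rises to a double bond and C1-C9 drops to a single bond. C5 ends as a methylene end, and C9 ends up carrying Si4, C1, a hydrogen and the varied group.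

B: Then the varied group stands directly on an atom that gains a bond, and two atoms away from C5, which loses one. What is open? How high is the barrier for each member? How do Si4-C9 and Si4-C5 compare across the two transition states? Where does each step end?

A: Take the barrier. For everything here, the level is ωB97M-V/def2-TZVP//B3LYP-D3(BJ)/def2-SVP in the gas phase and the energies are given in electronic energy, unless something else is named; a barrier is counted from the reactant at its lowest located minimum. From the tert-butyl member to the propanoyl member the barrier in electronic energy above the reactant at its lowest located minimum at ωB97M-V/def2-TZVP//B3LYP-D3(BJ)/def2-SVP in the gas phase goes down by 7.5 kcal/mol, from 49.9 kcal/mol to 42.4 kcal/mol.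

B: Start at the atom that carries the group. How long is Si4-C9 at each saddle point?

A: Si4-C9 at the transition state of the tert-butyl member, 2.36 Å, is shorter than that bond at the transition state of the propanoyl member, 2.44 Å.

B: And the bond at the other end of the silicon, Si4-C5?

A: Si4-C5 at the transition state of the propanoyl member, 2.47 Å, is longer than that bond at the transition state of the tert-butyl member, 2.33 Å. Inside the first member, Si4-C9 at the transition state of the tert-butyl member, 2.36 Å, and Si4-C5, 2.33 Å, are about the same.

B: What can be set beside those distances?

A: A second measure of the same two bonds. The bond orders are of Wiberg's kind, in the IAO basis, at B3LYP-D3(BJ)/def2-SVP. At the transition state of the tert-butyl member, Si4-C9 is less advanced than Si4-C5, and at the transition state of the propanoyl member, Si4-C5 is further along than Si4-C9.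

B: And the two bonds as a pair?

A: The mean share of their change in bond order that the two forming and breaking bonds have made at the transition state of the tert-butyl member, 51%, and that at the transition state of the propanoyl member, 52%, are about the same. The synchronicity at the transition state of the propanoyl member, 0.45, is smaller than that at the transition state of the tert-butyl member, 0.56. On the path as a whole, the transition state is central in both members.

B: Where does each step end?

A: The reaction energy in electronic energy between the separate, relaxed molecules of the two sides at ωB97M-V/def2-TZVP//B3LYP-D3(BJ)/def2-SVP in the gas phase for the propanoyl member, 1.4 kcal/mol, is lower than that for the tert-butyl member, 4.0 kcal/mol.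

B: Is there a second pair of barriers to set beside the first?

A: The barrier in electronic energy above the reactant at its lowest located minimum at B3LYP-D3(BJ)/def2-SVP in the gas phase for the propanoyl member, 43.0 kcal/mol, is lower than that for the tert-butyl member, 52.1 kcal/mol.

B: Does the Si4-C5 distance go along with the barrier in this pair?

A: In this pair the lower barrier in electronic energy above the reactant at its lowest located minimum at ωB97M-V/def2-TZVP//B3LYP-D3(BJ)/def2-SVP in the gas phase goes with the longer Si4-C5 distance at the transition state.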